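Start with what hangs on the reacting atoms. In the nitrile sulfide `Fc1ccccc1[C:8]#[N+:1][S-:4]`, C8 carries a phenyl ring, and that ring has a fluorine on the carbon right next to the point of attachment. C8 is triple-bonded to N1, which bears the formal plus charge. N1 holds S4, which bears the formal minus charge and carries no other group. The partner is the terminal alkyne `[CH:9]#[C:2]C(C)(C)C`. Its inner carbon, C2, carries a tert-butyl group, a carbon with three methyl groups on it, and its outer carbon, C9, carries one hydrogen.

The whole change, with the reacting atoms labelled, is `Fc1ccccc1[C:8]#[N+:1][S-:4].CC(C)(C)[C:2]#[CH:9]>>CC(C)(C)[c:2]1[c:8](-c2ccccc2F)[n:1][s:4][cH:9]1`. Two new bonds form: C8-C2 joins the carbon end of the nitrile sulfide to the substituted alkyne carbon, and S4-C9 joins the sulfur end to the alkyne carbon that bears the hydrogen. C8-N1 and C2-C9, both drawn as triple bonds in the reactants, are ring bonds in the product. Every atom of the two reactants is kept, and nothing leaves.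

The product `CC(C)(C)[c:2]1[cH:9][s:4][n:1][c:8]1-c1ccccc1F` is an isothiazole, a five-membered ring of three carbons, one nitrogen and one sulfur. Going round the ring, the atoms run S4, N1, C8, C2, C9 and back to S4. The fluorophenyl ring sits on C8, next to N1. The tert-butyl group sits on C2, on the neighbouring ring carbon. The hydrogen stays on C9, next to S4.

59 reactions that we have computed ourselves make up a card of this reaction's class: each, as drawn, a 1,3-dipolar cycloaddition of a nitrile sulfide to an alkyne, each with a path that joins its two ends; all of them are computed here along the path that bonds the substituted carbon of the alkyne to the carbon end of the dipole, and vary in the group on the nitrile sulfide's carbon and in the group on the triple bond; of this reaction the same holds, and the card was counted without it. Energies are electronic energies at ωB97M-V/def2-TZVP//B3LYP-D3(BJ)/def2-SVP in the gas phase; a barrier counts from the separated molecules. From 5.0 kcal/mol to 13.3 kcal/mol run the middle eight tenths of the card's barriers; their median, 6.8 kcal/mol, is what the card estimates for this reaction. As an estimate for a member left out, the median of the others has a mean absolute error of 3.2 kcal/mol; for 37% of the members it lies within two kcal/mol. Computed for this reaction itself, the barrier is 15.6 kcal/mol. This barrier lies over the upper end of the span in which eight of ten of the card's barriers lie. The estimate came out 8.8 kcal/mol too low, a miss larger than the card's mean error of 3.2 kcal/mol. At the saddle point, C8-C2: between 2.31 Å and 2.45 Å in eight of ten of the card's reactions, 2.40 Å in their median, which is the estimate, 2.46 Å in the calculation, 0.06 Å apart; S4-C9: between 2.55 Å and 2.75 Å in eight of ten of the card's reactions, 2.65 Å in their median, which is the estimate, 2.58 Å in the calculation, 0.07 Å apart. S4-C9 is the longer of the two forming bonds in the card's estimate and in the calculation alike. As judged by how far its bonds have changed, the saddle point is early.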